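Here is what you have to do to `CC[C:2](=[CH2:8])[CH2:7][O:3][S@@:9](=O)c1ccccc1>>CC[C:2]([CH2:8][S:9](=O)(c1ccccc1)=[O:3])=[CH2:7]`: make C8-S9 and break C7-O3. What happens around those two bonds? S9 starts on O3, O3 sits on C7, and C7 is joined to C2, which carries C8 as a methylene end through a double bond. As drawn, C8-C2 drops to a single bond, C2-C7 rises to a double bond and O3-S9 rises to a double bond.

What is varied? Only the group on C2: ethyl in the reaction above, cyanomethyl in `[CH2:8]=[C:2](CC#N)[CH2:7][O:3][S@:9](=O)c1ccccc1`. C2 keeps its three neighbours and stands next to C7 and C8, the two carbons where a bond is lost or made. Three things are open. What does the group do to the barrier? What does it do to C8-S9 and C7-O3 at the transition state? And where does the step end?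

The level is ωB97M-V/def2-TZVP//B3LYP-D3(BJ)/def2-SVP in the gas phase, the energies are given in electronic energy and a barrier is counted from the reactant at its lowest located minimum, unless something else is named. How high is the barrier, then? In the calculation, going from the cyanomethyl member to the ethyl member lowers the barrier in electronic energy above the reactant at its lowest located minimum at ωB97M-V/def2-TZVP//B3LYP-D3(BJ)/def2-SVP in the gas phase by 1.6 kcal/mol, from 37.8 kcal/mol to 36.2 kcal/mol.

Now look at each transition state, where the reacting atoms form a ring of five atoms. Take C8-S9 next, the new bond to sulfur. How long is it? C8-S9 at the transition state of the ethyl member, 2.53 Å, is longer than that bond at the transition state of the cyanomethyl member, 2.48 Å. Bond orders are Wiberg bond orders in the IAO basis, at B3LYP-D3(BJ)/def2-SVP. On that scale, how far has C8-S9 come? C8-S9 has covered 30% of the way to its product bond order at the transition state of the ethyl member, and C8-S9 has covered 35% of the way to its product bond order at the transition state of the cyanomethyl member. And the breaking bond, C7-O3? The two members are about the same in the C7-O3 distance and the share of its change in bond order that C7-O3 has made, all at the transition state. Which bond is further along within each member? At the transition state of the ethyl member, C7-O3 is further along than C8-S9, and C7-O3 is further along than C8-S9 at the transition state of the cyanomethyl member. Where does each transition state stand on the path? The transition state is central in both members.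

And the end of the step? In the computed energies of the two ends, the reaction energy in electronic energy between the reactant and the product, each at its lowest located minimum at ωB97M-V/def2-TZVP//B3LYP-D3(BJ)/def2-SVP in the gas phase for the cyanomethyl member, -12.5 kcal/mol, is higher than that for the ethyl member, -13.9 kcal/mol. Last, what do the two barriers look like at the method used for the geometries? Computed that way, the barrier in electronic energy above the reactant at its lowest located minimum at B3LYP-D3(BJ)/def2-SVP in the gas phase for the cyanomethyl member, 37.4 kcal/mol, and that for the ethyl member, 36.6 kcal/mol, are about the same.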